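`C[S:9]C1=CC(=O)CCC1.C[C:1](=[O:2])[O:6][OH:4]`

I begin with what is drawn. S9 carries a methyl group and a vinyl carbon of a ring. The double bond of that carbon runs to a ring carbon beside the ring carbonyl. The ring has six atoms. On the other partner, O4 carries H4 and is bonded to O6. O6 sits on C1. C1 also carries a methyl group and a double bond to O2.

The reaction as drawn is `C[S:9]C1=CC(=O)CCC1.C[C:1](=[O:2])[O:6][OH:4]>>C[S@@:9](C1=CC(=O)CCC1)=[O:4].C[C:1]([OH:2])=[O:6]`.

As drawn, from left to right, this step is an oxidation of a sulfide or thiophene at sulfur by a peracid.

I commit to the bonds. S9-O4 forms. O4-O6 breaks. O4-H4 breaks, and H4-O2 forms. In the acid, O6-C1 rises to a double bond and C1-O2 drops to a single bond.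

What should the barrier be? The forecaster reasoned that the sulfur lone pair would be partly delocalized toward the ring carbonyl. It reasoned that this would weaken the sulfur as a nucleophile and raise the barrier above that of a plain dialkyl sulfide. The forecaster judged the methyl group of the peracid weakly donating. That should make a mildly weaker oxidant than a haloacetic peracid and nudge the barrier up as well.

And the overall energy? The forecaster argued that a very weak oxygen-oxygen bond would be exchanged for a strong and polar sulfur-oxygen bond. That exchange should make the step strongly downhill. The forecaster thought the new sulfoxide would gain less from conjugation with the enone than the sulfide had, so the exothermicity should shrink slightly.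

Now I need a height. Barriers are counted from the complex of the two partners; unless something else is named they are given in electronic energy, in the gas phase, at ωB97M-V/def2-TZVP//B3LYP-D3(BJ)/def2-SVP. The calculation gives a barrier in electronic energy above the complex of the two partners at ωB97M-V/def2-TZVP//B3LYP-D3(BJ)/def2-SVP in the gas phase that comes to 28.3 kcal/mol. On the height of this climb, the blind forecast of 17.0 kcal/mol for the barrier in electronic energy above the complex of the two partners at ωB97M-V/def2-TZVP//B3LYP-D3(BJ)/def2-SVP in the gas phase came out 11.3 kcal/mol too low.

I stay at that saddle point and change the kind of energy. Zero-point energy is the energy that the vibrations of a molecule keep even in their lowest state. Adding it brings a barrier in electronic energy with zero-point energy above the complex of the two partners at ωB97M-V/def2-TZVP//B3LYP-D3(BJ)/def2-SVP in the gas phase that comes to 26.8 kcal/mol. Next I take a barrier in enthalpy above the complex of the two partners at ωB97M-V/def2-TZVP//B3LYP-D3(BJ)/def2-SVP in the gas phase that comes to 26.6 kcal/mol. Then I reach a barrier in free energy (harmonic, 1 atm) above the complex of the two partners at ωB97M-V/def2-TZVP//B3LYP-D3(BJ)/def2-SVP in the gas phase that comes to 26.4 kcal/mol. A new treatment of the vibrations gives a barrier in free energy (low modes after Grimme, 1 atm) above the complex of the two partners at ωB97M-V/def2-TZVP//B3LYP-D3(BJ)/def2-SVP in the gas phase that comes to 26.8 kcal/mol. Now I change the standard state and find a barrier in free energy (harmonic, 1 M) above the complex of the two partners at ωB97M-V/def2-TZVP//B3LYP-D3(BJ)/def2-SVP in the gas phase that comes to 26.4 kcal/mol. The last entry of this series is a barrier in free energy (low modes after Grimme, 1 M) above the complex of the two partners at ωB97M-V/def2-TZVP//B3LYP-D3(BJ)/def2-SVP in the gas phase that comes to 26.8 kcal/mol.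

Now I keep the geometries and change the method. The barrier in electronic energy above the complex of the two partners in the gas phase, always with the saddle point and the minima on both sides as optimised at B3LYP-D3(BJ)/def2-SVP, comes to 21.9 kcal/mol at B3LYP-D3(BJ)/def2-SVP, 17.4 kcal/mol at B3LYP-D3(BJ)/def2-TZVP, 30.9 kcal/mol at ωB97X-D/def2-SVP and 28.3 kcal/mol at ωB97M-V/def2-TZVP. I take the shifts one at a time. Set against B3LYP-D3(BJ)/def2-SVP, B3LYP-D3(BJ)/def2-TZVP//B3LYP-D3(BJ)/def2-SVP lowers the barrier, counted from the complex of the two partners, by 4.5 kcal/mol, both in electronic energy in the gas phase. Set against B3LYP-D3(BJ)/def2-SVP, ωB97X-D/def2-SVP//B3LYP-D3(BJ)/def2-SVP raises the barrier, counted from the complex of the two partners, by 9.0 kcal/mol, both in electronic energy in the gas phase.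

Last I add a surrounding continuum. Going from the gas phase to a conductor-like polarizable continuum model of acetonitrile at B3LYP-D3(BJ)/def2-SVP, in electronic energy, lowers the barrier, counted from the complex of the two partners, by 6.2 kcal/mol, and going from the gas phase to the SMD (solvation model based on density) continuum model of acetonitrile at B3LYP-D3(BJ)/def2-SVP, in electronic energy, lowers the barrier, counted from the complex of the two partners, by 4.9 kcal/mol. A second solvent comes next. Going from the gas phase to a conductor-like polarizable continuum model of toluene at B3LYP-D3(BJ)/def2-SVP, in electronic energy, lowers the barrier, counted from the complex of the two partners, by 3.3 kcal/mol, and going from the gas phase to the SMD (solvation model based on density) continuum model of toluene at B3LYP-D3(BJ)/def2-SVP, in electronic energy, lowers the barrier, counted from the complex of the two partners, by 2.7 kcal/mol.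

Where does the step lead? The calculation ends on a -42.8 kcal/mol reaction energy in electronic energy between the minima at the two ends of the path at ωB97M-V/def2-TZVP//B3LYP-D3(BJ)/def2-SVP in the gas phase. I also note a -32.1 kcal/mol reaction energy in electronic energy between the minima at the two ends of the path at B3LYP-D3(BJ)/def2-SVP in the gas phase. The blind forecast of -52.0 kcal/mol for the reaction energy in electronic energy between the minima at the two ends of the path at ωB97M-V/def2-TZVP//B3LYP-D3(BJ)/def2-SVP in the gas phase came out 9.2 kcal/mol too low.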